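I start from the drawing: `Clc1ccc([N:1]=[N+:2]=[N-:8])cc1.C[CH:9]=[CH2:5]>>C[C@@H:9]1[N:8]=[N:2][N:1](c2ccc(Cl)cc2)[CH2:5]1`. N1 carries the chlorophenyl ring. N2 stands in the middle of the azide, and N8 is its terminal nitrogen. C9 carries the methyl group, and C5 is a methylene end. Two bonds form: N1-C5 and N8-C9. C5-C9 drops to a single bond, and so does N1-N2. The product ring has five atoms: N1, N2, N8, C9 and C5. The step drawn here, read from left to right, is a 1,3-dipolar cycloaddition of an azide to an alkene.

Now the questions. How high is the climb to the saddle point? Which number do I call the barrier? How far does that number move with the kind of energy, the level and the medium?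

I fix the convention: the setting, unless another is named: electronic energy, ωB97M-V/def2-TZVP//B3LYP-D3(BJ)/def2-SVP, the gas phase, with a barrier measured from the separated molecules. The calculation gives the step a barrier of 20.0 kcal/mol at ωB97M-V/def2-TZVP//B3LYP-D3(BJ)/def2-SVP in the gas phase, in electronic energy, above the separated molecules.

I go on through the kinds of energy. Zero-point energy enters, and the step shows a barrier of 21.2 kcal/mol at ωB97M-V/def2-TZVP//B3LYP-D3(BJ)/def2-SVP in the gas phase, in electronic energy with zero-point energy, above the separated molecules. Enthalpy is next, with a barrier of 20.6 kcal/mol at ωB97M-V/def2-TZVP//B3LYP-D3(BJ)/def2-SVP in the gas phase, in enthalpy, above the separated molecules. Then comes free energy, where I find a barrier of 33.1 kcal/mol at ωB97M-V/def2-TZVP//B3LYP-D3(BJ)/def2-SVP in the gas phase, in free energy (harmonic, 1 atm), above the separated molecules. I turn to the treatment of low modes, and the same saddle point carries a barrier of 34.0 kcal/mol at ωB97M-V/def2-TZVP//B3LYP-D3(BJ)/def2-SVP in the gas phase, in free energy (low modes after Grimme, 1 atm), above the separated molecules.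

The standard state is the reference concentration assigned to each dissolved species when its free energy is counted. I change it and find a barrier of 31.2 kcal/mol at ωB97M-V/def2-TZVP//B3LYP-D3(BJ)/def2-SVP in the gas phase, in free energy (harmonic, 1 M), above the separated molecules. With the low modes treated the other way, the step shows a barrier of 32.1 kcal/mol at ωB97M-V/def2-TZVP//B3LYP-D3(BJ)/def2-SVP in the gas phase, in free energy (low modes after Grimme, 1 M), above the separated molecules.

Now I hold the geometries and change the level. With the saddle point and the minima on both sides kept as optimised at B3LYP-D3(BJ)/def2-SVP, the barrier in electronic energy above the separated molecules in the gas phase comes to 13.8 kcal/mol at B3LYP-D3(BJ)/def2-SVP, 17.2 kcal/mol at B3LYP-D3(BJ)/def2-TZVP, 22.1 kcal/mol at M06-2X/def2-TZVP, 18.9 kcal/mol at ωB97X-D/6-311+G(d,p) and 20.0 kcal/mol at ωB97M-V/def2-TZVP. I set each against the geometry's own level, beginning with the basis set. Set against B3LYP-D3(BJ)/def2-SVP, B3LYP-D3(BJ)/def2-TZVP//B3LYP-D3(BJ)/def2-SVP raises the barrier, counted from the separated molecules, by 3.4 kcal/mol; both barriers are in electronic energy in the gas phase. I move to the next functional. Set against B3LYP-D3(BJ)/def2-SVP, ωB97X-D/6-311+G(d,p)//B3LYP-D3(BJ)/def2-SVP raises the barrier, counted from the separated molecules, by 5.1 kcal/mol; both barriers are in electronic energy in the gas phase. One remains. Set against B3LYP-D3(BJ)/def2-SVP, M06-2X/def2-TZVP//B3LYP-D3(BJ)/def2-SVP raises the barrier, counted from the separated molecules, by 8.3 kcal/mol; both barriers are in electronic energy in the gas phase.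

What does a continuum around the molecules do? I take the four models in turn. To begin, at B3LYP-D3(BJ)/def2-SVP, in electronic energy, a conductor-like polarizable continuum model of acetonitrile in place of the gas phase moves the barrier, counted from the separated molecules, by 0.9 kcal/mol: the two values count as about the same. Next, at B3LYP-D3(BJ)/def2-SVP, in electronic energy, the SMD (solvation model based on density) continuum model of acetonitrile in place of the gas phase moves the barrier, counted from the separated molecules, by 0.5 kcal/mol: the two values count as about the same. Then, at B3LYP-D3(BJ)/def2-SVP, in electronic energy, a conductor-like polarizable continuum model of toluene in place of the gas phase moves the barrier, counted from the separated molecules, by 0.6 kcal/mol: the two values count as about the same. Finally, at B3LYP-D3(BJ)/def2-SVP, in electronic energy, the SMD (solvation model based on density) continuum model of toluene in place of the gas phase moves the barrier, counted from the separated molecules, by 0.9 kcal/mol: the two values count as about the same.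

Where does the step lead?

The step has a reaction energy of -24.2 kcal/mol at B3LYP-D3(BJ)/def2-SVP in the gas phase, in electronic energy, between the minima at the two ends of the path.

The path ends with a reaction energy of -27.8 kcal/mol at ωB97M-V/def2-TZVP//B3LYP-D3(BJ)/def2-SVP in the gas phase, in electronic energy, between the minima at the two ends of the path.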